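How far does the barrier of this step depend on the way it is calculated?

Let us begin with what is drawn: `CC(C)[C:8](O)=[O:2].C[CH3:4]>>CC(C)[C:8](O)([OH:2])[CH2:4]C`. The partner on the left, `CC(C)[C:8](=[O:2])O`, is isobutyric acid, a carboxylic acid. Its carboxyl carbon C8 bears the doubly bonded oxygen O2, a hydroxyl group and an isopropyl group, whose branching carbon stands next to C8, with two methyl groups on it. The partner on the right, `C[CH3:4]`, is ethane, and that molecule holds carbon and hydrogen alone. Its reacting carbon C4 bears H4, two further hydrogens and a methyl group. The steps of its class are taken from two public data sets and computed anew: those in which the same pattern of bonds between the same elements forms, breaks and changes in order.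

Now let us go through the bonds, taking one partner at a time. In ethane, C4-H4 breaks, and the carbon-carbon bond of that molecule stays as it is. On the acid, C8-O2 drops to a single bond. Two new bonds link the partners: C8-C4 forms between the carboxyl carbon and the ethane carbon, and O2-H4 forms between the oxygen and the hydrogen taken from ethane. All four changes belong to the same step. At the saddle point the reacting atoms C8, O2, H4 and C4 form a ring of four atoms.

The product, `C[CH2:4][C:8](O)([OH:2])C(C)C`, is a geminal diol. What is new in it is this: C8 now bears a second hydroxyl group, built from O2 and the former H4, and an ethyl group, attached through C4, beside the hydroxyl group and the isopropyl group it already had.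

Barriers from the separated molecules, in electronic energy, in the gas phase, on geometries optimised at B3LYP-D3(BJ)/def2-SVP. At B3LYP/def2-SVP this step's barrier is 86.2 kcal/mol, at B3LYP-D3(BJ)/def2-SVP 80.2 kcal/mol: a move by -6.0 kcal/mol. Among the 89 steps of its class computed alike the median move is -4.8 kcal/mol; between -6.6 kcal/mol and -3.8 kcal/mol lie eight of ten: this step lies inside that span. A next step of this class computed alike: its barrier at B3LYP/def2-SVP plus the class's median, give or take 1.8 kcal/mol, is what to expect at B3LYP-D3(BJ)/def2-SVP: it held in eight of ten or more of these steps. For this step the sum is 81.4 kcal/mol and the barrier at B3LYP-D3(BJ)/def2-SVP 80.2 kcal/mol: 1.2 kcal/mol apart, within the allowance; taken as it is, the barrier at B3LYP/def2-SVP misses that at B3LYP-D3(BJ)/def2-SVP by 6.0 kcal/mol; this step is itself among the 89 steps counted.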